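As drawn, partner A is `CCO[c:9]1nc[cH:8][n:5][n:3]1`, which bears N3, N5, C8 and C9, and partner B is `[CH:1]#[C:4]C(C)(C)F`, which bears C1 and C4. Partner A is a six-membered ring. In it the ethoxy group sits on C9, which is bonded to N3; C8 carries a hydrogen and is bonded to N5, and N3 and N5 are bonded to each other. In partner B the carbon bearing fluorine and two methyl groups sits on C4, and C1 is the terminal alkyne carbon with its hydrogen. The step as drawn is `CCO[c:9]1nc[cH:8][n:5][n:3]1.CC(C)(F)[C:4]#[CH:1]>>CCO[c:9]1nc[cH:8][c:4](C(C)(C)F)[cH:1]1.[N:5]#[N:3]`. As drawn, from left to right, this step is a Diels-Alder reaction of a triazine or pyridazine with an alkyne in which dinitrogen leaves in the same kinetic step. From the saddle point the path followed at this level leads down to the aromatic ring and dinitrogen and passes the bicyclic adduct's geometry without stopping at a minimum.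

Two bonds form, C9-C1 and C8-C4, and two break, C9-N3 and N5-C8; N3 and N5 leave as dinitrogen. How long are these four bonds at the saddle point, how far has each come, and in what sequence do they change?

In partner A the two ring bonds that must break begin with C9-N3 measuring 1.34 Å at the reactant end of the path and N5-C8 measuring 1.33 Å. C9-N3 at the transition state, 1.39 Å, and N5-C8, 1.39 Å, are about the same. Of the new bonds, C8-C4 at the transition state, 2.09 Å, is shorter than C9-C1, 2.16 Å. Their final values are C9-C1 measuring 1.41 Å at the product end of the path and C8-C4 measuring 1.41 Å.

Lengths alone leave the extent of each change open. By bond order is meant the Wiberg bond order in the IAO basis, by charge the IAO charge, at B3LYP-D3(BJ)/def2-SVP. In these terms, C9-C1 stands at 25% of its change in bond order at the transition state, and C8-C4 stands at 28% of its change in bond order. C8-C4 and C9-C1 are about equally far along at the transition state. On the breaking side, C9-N3 stands at 15% of its change in bond order at the transition state, and N5-C8 stands at 17% of its change in bond order. N5-C8 and C9-N3 are about equally far along at the transition state. The four forming and breaking bonds have made 21% of their change in bond order on average at the transition state, and the transition state is early.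

As for the sequence, along the path C9-C1 changes before C9-N3, and along the path N5-C8 lags behind C8-C4. Along the path C9-N3 and N5-C8 change together. The path runs in two stages through a single transition state, with no minimum between them.

Which frontier pairing of the two partners lies closer in energy? The gap from the HOMO of partner B to the LUMO of partner A at B3LYP-D3(BJ)/def2-SVP, 5.6 eV, is smaller than the gap from the HOMO of partner A to the LUMO of partner B at B3LYP-D3(BJ)/def2-SVP, 6.9 eV.

How high is the climb to this saddle point, and where does the step end? Unless something else is named, barriers are counted from the separated molecules and given in enthalpy, in the gas phase, at ωB97M-V/def2-TZVP//B3LYP-D3(BJ)/def2-SVP. The calculation gives a 23.5 kcal/mol barrier in enthalpy above the separated molecules at ωB97M-V/def2-TZVP//B3LYP-D3(BJ)/def2-SVP in the gas phase. The step ends with a reaction energy of -101.5 kcal/mol in enthalpy between the separate, relaxed molecules of the two sides at ωB97M-V/def2-TZVP//B3LYP-D3(BJ)/def2-SVP in the gas phase.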